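The question is how high the barrier of the step `COC(=O)[C:2]1=[CH:3][C@H:9]2C[C@](C)(Br)[C@@H:8]1[O:7][C:6]2=O>>COC(=O)[C:2]1=[CH:8][C@@](C)(Br)C[CH:9]=[CH:3]1.O=[C:6]=[O:7]` stands, and which number that word names.

The methyl ester group sits on C2, which is double-bonded to C3. C8 stands next to C2 and carries O7; its other neighbour is the ring carbon with the methyl group and the bromine. C9, bonded to C3, carries the lactone carbonyl carbon C6, and a methylene group joins C9 to that same quaternary carbon. The carbocycle has six ring atoms, and the O7-C6 unit bridges C8 and C9. Across the two sides, C9-C6 and C8-O7 break and carbon dioxide leaves. C2-C8 and C9-C3 rise to double bonds, C3-C2 drops to a single bond, and O7-C6 rises to a double bond.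

As drawn, from left to right, this step is a retro-Diels-Alder loss of carbon dioxide from the bicyclic adduct of a 2-pyrone and an alkene.

The forecaster reasoned that two strong bonds had to stretch before the new pi systems formed. It thought that the bridged bicyclic framework and the conjugation of the ester would pull the barrier down somewhat. The forecaster argued that carbon dioxide would be an exceptionally stable fragment and that the ester would gain conjugation in the diene. It reasoned that these gains and the opened lactone ring should outweigh the loss of a carbon-carbon and a carbon-oxygen sigma bond. The forecaster concluded that the electronic energy should fall across the step.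

What follows is electronic energy at ωB97M-V/def2-TZVP on geometries from B3LYP-D3(BJ)/def2-SVP in the gas phase wherever nothing else is named, with each barrier counted from the reactant at its lowest located minimum. The step faces a barrier in electronic energy above the reactant at its lowest located minimum at ωB97M-V/def2-TZVP//B3LYP-D3(BJ)/def2-SVP in the gas phase that comes to 40.6 kcal/mol. The blind forecast of 33.0 kcal/mol for the barrier in electronic energy above the reactant at its lowest located minimum at ωB97M-V/def2-TZVP//B3LYP-D3(BJ)/def2-SVP in the gas phase came out 7.6 kcal/mol too low.

Zero-point energy is the vibrational energy that a molecule keeps even at absolute zero. With it, the calculation has a barrier in electronic energy with zero-point energy above the reactant at its lowest located minimum at ωB97M-V/def2-TZVP//B3LYP-D3(BJ)/def2-SVP in the gas phase that comes to 37.9 kcal/mol. Enthalpy brings a barrier in enthalpy above the reactant at its lowest located minimum at ωB97M-V/def2-TZVP//B3LYP-D3(BJ)/def2-SVP in the gas phase that comes to 38.3 kcal/mol. Free energy brings a barrier in free energy (harmonic, 1 atm) above the reactant at its lowest located minimum at ωB97M-V/def2-TZVP//B3LYP-D3(BJ)/def2-SVP in the gas phase that comes to 37.4 kcal/mol. The low modes after Grimme give a barrier in free energy (low modes after Grimme, 1 atm) above the reactant at its lowest located minimum at ωB97M-V/def2-TZVP//B3LYP-D3(BJ)/def2-SVP in the gas phase that comes to 37.4 kcal/mol. The other standard state gives a barrier in free energy (harmonic, 1 M) above the reactant at its lowest located minimum at ωB97M-V/def2-TZVP//B3LYP-D3(BJ)/def2-SVP in the gas phase that comes to 37.4 kcal/mol and a barrier in free energy (low modes after Grimme, 1 M) above the reactant at its lowest located minimum at ωB97M-V/def2-TZVP//B3LYP-D3(BJ)/def2-SVP in the gas phase that comes to 37.4 kcal/mol.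

The minimum at the reactant end of the path is a second starting point for the count. There the step has a barrier in electronic energy above the minimum at the reactant end of the path at ωB97M-V/def2-TZVP//B3LYP-D3(BJ)/def2-SVP in the gas phase that comes to 40.3 kcal/mol.

Now for where the step leads. The step has a reaction energy in electronic energy between the minima at the two ends of the path at ωB97M-V/def2-TZVP//B3LYP-D3(BJ)/def2-SVP in the gas phase that comes to -7.1 kcal/mol. It also shows a reaction energy in electronic energy between the minima at the two ends of the path at B3LYP-D3(BJ)/def2-SVP in the gas phase that comes to -10.1 kcal/mol. The products give a reaction energy in electronic energy between the separate, relaxed molecules of the two sides at ωB97M-V/def2-TZVP//B3LYP-D3(BJ)/def2-SVP in the gas phase that comes to -4.6 kcal/mol. The blind forecast of -14.0 kcal/mol for the reaction energy in electronic energy between the separate, relaxed molecules of the two sides at ωB97M-V/def2-TZVP//B3LYP-D3(BJ)/def2-SVP in the gas phase came out 9.4 kcal/mol too low.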